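What actually happens at the selenium and at the two carbons next to it when this molecule comes apart?

Start with what is drawn: `C[Si](C)(C)O[CH2:4][CH2:8][Se@@:3](C)=[O:1]>>C[Se:3][OH:1].C[Si](C)(C)O[CH:4]=[CH2:8]`. As drawn, from left to right, this step is a selenoxide syn elimination.

The reactant `C[Se@@:3](=[O:1])[CH2:8][CH2:4]O[Si](C)(C)C` has two carbons, C8 and C4, linking a selenium group to a silyl ether. Se3 is a stereocentre as drawn, and it carries three groups: a methyl group, the oxygen O1 through a double bond, and the methylene carbon C8. C4 is bonded to C8 and carries two hydrogens, one of them named H4. C4 also carries an oxygen that leads on to a silicon with three methyl groups. The atoms to keep in view are therefore O1 on the selenium and H4 on C4, with C8 joining the two halves of the molecule.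

None of the bonds to silicon changes, and neither does the bond from Se3 to its methyl group. The changes lie elsewhere. The H4-C4 bond breaks and the new H4-O1 bond forms, which hands H4 from carbon to oxygen. The C8-Se3 bond breaks as well, and this separates the selenium part from the carbon part. The C4-C8 bond rises to a double bond, and the Se3-O1 bond drops to a single bond.

Two molecules come out. What is new in `C[Se:3][OH:1]` is the hydroxyl group on Se3, made of O1 and H4. What is new in `[CH2:8]=[CH:4]O[Si](C)(C)C` is the double bond, which leaves C4 with the silyl ether oxygen and one hydrogen, and C8 as a methylene end.

Both barriers are electronic energies in the gas phase, counted from the reactant at its lowest located minimum, on geometries from B3LYP-D3(BJ)/def2-SVP. This step's barrier is 22.0 kcal/mol at B3LYP-D3(BJ)/def2-SVP and 30.3 kcal/mol at ωB97M-V/def2-TZVP: it moves by +8.3 kcal/mol. Its class, 57 steps computed alike, has a median of +7.7 kcal/mol for that change, with eight of ten from +6.2 kcal/mol to +8.8 kcal/mol: this step lies inside that span. Add the class's median to a barrier at B3LYP-D3(BJ)/def2-SVP: in eight of ten or more of these steps the sum lay within 1.5 kcal/mol of the barrier at ωB97M-V/def2-TZVP; on a next step of the class allow for as much. This step's own sum, 29.7 kcal/mol, misses its barrier at ωB97M-V/def2-TZVP by 0.6 kcal/mol: within the allowance; taken as it is, the barrier at B3LYP-D3(BJ)/def2-SVP misses that at ωB97M-V/def2-TZVP by 8.3 kcal/mol; this step is itself among the 57 steps counted.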